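`N#CC[C:2](=[CH2:3])[CH2:9][S:5][C:1]#[N:6]>>N#CC[C:2]([CH2:3][N:6]=[C:1]=[S:5])=[CH2:9]`

`O=C[C:2](=[CH2:3])[CH2:9][S:5][C:1]#[N:6]>>O=C[C:2]([CH2:3][N:6]=[C:1]=[S:5])=[CH2:9]`

Read from left to right, both reactions drawn here are of one class: each is a [3,3]-sigmatropic rearrangement of an allylic cyanate or thiocyanate to an isocyanate or isothiocyanate.

Same in both, the cyanomethyl member and the formyl member: each starts as an allylic thiocyanate. S5 sits on the methylene carbon C9, C9 on C2, and C2 is double-bonded to the methylene end C3; S5 also carries C1, which is triple-bonded to N6. Same bond changes in both: N6-C3 forms and S5-C9 breaks, while C2-C3 drops to a single bond, C9-C2 rises to a double bond, C1-S5 rises to a double bond and N6-C1 drops to a double bond. One thing differs, the group on C2: a cyanomethyl group in the cyanomethyl member, a formyl group in the formyl member. C2 is an end of neither N6-C3 nor S5-C9; it is bonded to C3 and C9, so the group stands next to both atoms that gain or lose a bond. Products: allylic isothiocyanates, with C3 on N6, C1 between N6 and S5, C9 now the methylene end, and the group still on C2.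

Both levels are asked on one set of geometries, optimised at B3LYP-D3(BJ)/def2-SVP; the zero of both barriers is the reactant at its lowest located minimum; two barriers that lie 1.0 kcal/mol or less apart count as too close to call; the numbers compared are electronic energies in the gas phase.

At B3LYP-D3(BJ)/def2-SVP the calculation gives 19.4 kcal/mol for the cyanomethyl member and 20.1 kcal/mol for the formyl member: 0.7 kcal/mol apart, and so too close to call.

At B3LYP-D3(BJ)/def2-TZVP, the cyanomethyl member has a barrier of 20.2 kcal/mol and the formyl member one of 21.3 kcal/mol: the two lie 1.1 kcal/mol apart, and the cyanomethyl member has the lower barrier.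

From B3LYP-D3(BJ)/def2-SVP to B3LYP-D3(BJ)/def2-TZVP the cyanomethyl member's barrier moves by +0.8 kcal/mol and the formyl member's by +1.2 kcal/mol; the gap, the formyl member's barrier less the cyanomethyl member's, goes from +0.7 kcal/mol to +1.1 kcal/mol: a move of 0.4 kcal/mol.

With 206 pairs of 148 reactions of this class counted, a barrier's move has a median size of 2.0 kcal/mol, a gap's move one of 0.4 kcal/mol, and eight of ten gaps move by no more than 0.7 kcal/mol; 141 of the pairs have a gap that is called at B3LYP-D3(BJ)/def2-SVP: at B3LYP-D3(BJ)/def2-TZVP the order is kept in 134 of these, turned round in none and too close to call in 7; the count holds this pair too.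

As for a further pair of this class, carry the gap over from B3LYP-D3(BJ)/def2-SVP to B3LYP-D3(BJ)/def2-TZVP unchanged and allow 0.7 kcal/mol, which covers eight cases of ten; a barrier by itself moves by 2.0 kcal/mol in the median, at least twice as far as a gap (0.4 kcal/mol); these numbers are on the change of level alone, not on how true either level is.

This pair's own move of the gap, 0.4 kcal/mol, lies within the 0.7 kcal/mol of eight in ten; too close to call at B3LYP-D3(BJ)/def2-SVP, the pair's order is called at B3LYP-D3(BJ)/def2-TZVP: the cyanomethyl member has the lower barrier.

How often such an estimate holds was counted on some computed cases of the class; for further cases it may hold less often.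

With the geometries unchanged, a better level, ωB97M-V/def2-TZVP, gives barriers of 27.6 kcal/mol for the cyanomethyl member and 27.9 kcal/mol for the formyl member.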